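What barrier, what lengths for the two forming bonds and what kind of transition state belong to the step `Cl[c:4]1o[cH:8][cH:2][cH:6]1.FC[CH:3]=[O:5]>>FC[C@H:3]1[C@@:4]2(Cl)O[C@H:8]([CH:2]=[CH:6]2)[O:5]1`?

The forecaster thought at first sight that neither molecule would be a willing partner. The step drawn here, read from left to right, is a hetero-Diels-Alder reaction of a diene with a heterodienophile. Partner A is `Cl[c:4]1[cH:6][cH:2][cH:8]o1`, which bears C2, C4, C6 and C8, and partner B is `[O:5]=[CH:3]CF`, which bears C3 and O5. Two bonds form, C4-C3 and C8-O5. C4 and C8 are the ring carbons bonded to the ring oxygen, and C4 bears the chlorine. C3 is the carbonyl carbon, which bears the fluoromethyl group, and O5 is the carbonyl oxygen. In the drawn product C6-C2 gains double-bond character, C4-C6 and C2-C8 drop to single bonds, and C3-O5 drops to a single bond.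

The forecaster reasoned that partner A would have to give up the stabilization of its ring. The forecaster judged that partner B would be a weak reaction partner with no acid present to polarize its carbonyl. The fluoromethyl group was thought to help a little by making C3 more electrophilic. Joining two molecules should add a further cost in free energy through lost entropy. The forecaster concluded that these costs would fix the height of the barrier.

For the geometry, the forecaster reasoned that C4 would be the more nucleophilic terminus and the natural partner for C3, which is probably mistaken, as the unsubstituted C8 is normally the more nucleophilic terminus of this ring. The forecaster expected C4-C3 to be well advanced at the transition state, while C8-O5 should still lag as the weaker new bond, so its distance would be noticeably longer. The forecaster argued that the product would be at best close to thermoneutral, so the transition state should sit late along the coordinate.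

Now the calculation, beginning with its convention for energies: unless the sentence names something else, read every energy as free energy (harmonic, 1 M) at PBE0-D3(BJ)/def2-SVP on geometries from B3LYP-D3(BJ)/def2-SVP in the gas phase and every barrier as measured from the separated molecules. Along the path the bonds change in one stage. The reacting atoms form a ring of six atoms at the transition state, on an exo path.

The energy account opens with the price of deforming each partner into its transition-state geometry: the electronic distortion energy of partner A at B3LYP-D3(BJ)/def2-SVP in the gas phase, 28.6 kcal/mol, is larger than that of partner B, 18.1 kcal/mol. Set against that price stands an electronic interaction energy of -25.9 kcal/mol between the two distorted partners at the transition state at B3LYP-D3(BJ)/def2-SVP in the gas phase. The 28.6 kcal/mol of electronic energy to distort partner A, the 18.1 kcal/mol of electronic energy to distort partner B and the electronic interaction energy of -25.9 kcal/mol between them add up to the barrier of 20.8 kcal/mol in electronic energy above the separated molecules at B3LYP-D3(BJ)/def2-SVP in the gas phase. Once the step is counted as the convention above says, it has a barrier that comes to 31.4 kcal/mol in free energy (harmonic, 1 M) above the separated molecules at PBE0-D3(BJ)/def2-SVP//B3LYP-D3(BJ)/def2-SVP in the gas phase. The blind forecast of 33.0 kcal/mol for the barrier in free energy (harmonic, 1 M) above the separated molecules at PBE0-D3(BJ)/def2-SVP//B3LYP-D3(BJ)/def2-SVP in the gas phase was 1.6 kcal/mol too high, which counts as a hit. Between the two sides of the equation lies a reaction energy of 10.0 kcal/mol in free energy (harmonic, 1 M) between the separate, relaxed molecules of the two sides at PBE0-D3(BJ)/def2-SVP//B3LYP-D3(BJ)/def2-SVP in the gas phase.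

The geometry of the saddle point comes next. The optimised structure has C4-C3 measuring 1.93 Å at the transition state. The forecast of 2.05 Å for C4-C3 was 0.12 Å too long, which counts as a hit. The oxygen end of the new ring shows C8-O5 measuring 1.99 Å. The forecast of 2.35 Å for C8-O5 was 0.36 Å too long. The path closes with C4-C3 measuring 1.57 Å at the product end of the path and C8-O5 measuring 1.45 Å.

The electrons tell the rest, and the charges are IAO charges and the bond orders are of Wiberg's kind, in the IAO basis, at B3LYP-D3(BJ)/def2-SVP. The two new contacts carry a bond order of 0.54 for C4-C3 at the transition state and a bond order of 0.37 for C8-O5. The ring of partner A has a bond order of 1.62 for C6-C2, a bond order of 1.18 for C4-C6 and a bond order of 1.23 for C2-C8, and the carbonyl of partner B has a bond order of 1.36 for C3-O5. Across the gap between the molecules, partner A has given up 0.27 e of charge at the transition state, and partner B has taken up 0.27 e of charge at the transition state. O5 carries a charge of -0.37 e on O5 at the reactant end of the path, then a charge of -0.48 e on O5 at the transition state. C8, the carbon that meets it, carries a charge of 0.02 e on C8 at the reactant end of the path, then a charge of 0.18 e on C8 at the transition state.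

How far has the step come at the saddle point? C4-C3 stands at 58% of its change in bond order, and C8-O5 stands at 41% of its change in bond order. The two forming bonds have made 49% of their change in bond order on average, with a synchronicity of 0.82 at the transition state. The blind forecast that the transition state would be late does not hold: this is a central transition state.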